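Which bonds have to be made and broken between the labelled atoms in `CCC[C:5]#[N+:1][CH-:8][C:3](C#N)=[CH2:4]>>CCC[C:5]1=[N:1][CH:8]=[C:3](C#N)[CH2:4]1`?

The step drawn here, read from left to right, is a 1,5-electrocyclisation of a C-vinyl nitrile ylide.

One bond has to be made, C5-C4, and no pair of atoms bonded on the left comes apart on the right. The other changes lie in how the bonds along the chain are drawn. C5-N1 is triple on the left and double on the right. C3-C4 drops to a single bond. C8-C3 rises to a double bond.

Now the two molecules. On the left stands an open chain that runs C5, N1, C8, C3, C4, with a formal positive charge on N1 and a formal negative charge on the neighbouring C8. On the right stands a neutral molecule with a five-membered ring, made of one nitrogen and four carbons and holding two double bonds. The new bond joins the two ends of the chain. C4 is a methylene end with two hydrogens. C5 carries a propyl chain. C3, the neighbour of C4, carries the cyano group, and C8 carries one hydrogen.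

A reaction energy is the difference between the reactant and the product, each at its lowest located minimum; the energies are electronic, in the gas phase; the geometries come from B3LYP-D3(BJ)/def2-SVP and stay the same at both levels.

This step's reaction energy reads -48.2 kcal/mol at M06-2X/def2-TZVP and -52.2 kcal/mol at ωB97M-V/def2-TZVP; the shift is -4.0 kcal/mol.

Within the class, over 145 counted steps, the shift has a median of -3.9 kcal/mol, eight of ten from -4.3 kcal/mol to -3.1 kcal/mol; among those counted, this step lies inside that span.

On a further step of the class, the estimate of the reaction energy at ωB97M-V/def2-TZVP is the value at M06-2X/def2-TZVP less 3.9 kcal/mol, usually to within 0.8 kcal/mol, that span's farthest reach from its median; the margin tells how well the one level can stand in for the other in this class, not how accurate either is.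

Worked on this step, -48.2 kcal/mol less 3.9 kcal/mol makes -52.1 kcal/mol; at ωB97M-V/def2-TZVP the calculation gives -52.2 kcal/mol; the two values lie 0.1 kcal/mol apart, inside the margin; without the median shift the two values lie 4.0 kcal/mol apart.

How often such an estimate holds was counted on some computed cases of the class; for further cases it may hold less often.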